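The question is which bonds change in `CCC[C:6]#[N+:7][CH-:8]/[C:3](C)=[N:9]/C>>CCC[c:6]1[n:7][cH:8][c:3](C)[n:9]1C` and how high the barrier of this step is.

As drawn, from left to right, this step is a ring closure of a C-imidoyl nitrile ylide to an imidazole.

A propyl group sits on C6, and the remaining bonding of C6 goes to N7, as a triple bond. N7 carries the formal positive charge and has two neighbours, C6 and C8. C8 carries the formal negative charge and one hydrogen, and a single bond joins it to C3. C3 bears a methyl group and stands in a double bond to N9, and N9 bears a second methyl group. The five labelled atoms form an open chain, C6, N7, C8, C3, N9, with the two formal charges on adjacent atoms, and the molecule as a whole is neutral. The two ends of this chain are C6 and N9.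

One bond forms, C6-N9, between those two ends, and no bond breaks. The other three changes lie inside the chain. C8-C3, single as drawn in the reactant, gains double-bond character. C6-N7 is a triple bond as drawn in the reactant and a ring bond in the product. C3-N9 is a double bond as drawn in the reactant and a ring bond in the product.

The product `CCC[c:6]1[n:7][cH:8][c:3](C)[n:9]1C` is an imidazole, a ring of five atoms, and it carries neither of the two formal charges. The new bond C6-N9 closes that ring. C6 now bears the propyl group and two ring nitrogens, and N9 now bears its methyl group and two ring carbons.

In this class one molecule passes through the saddle point; level, geometries and harmonic frequencies: B3LYP-D3(BJ)/def2-SVP; an ideal gas, 298.15 K, 1 atm; barriers count from the reactant at its lowest located minimum.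

The Gibbs free energy of activation is the electronic barrier plus the changes in zero-point energy and thermal enthalpy, plus the entropy term, which is minus the temperature times the change in entropy.

A correction of +0.3 kcal/mol leads from 2.3 kcal/mol in electronic energy to 2.6 kcal/mol in free energy.

The entropy term alone comes to +1.1 kcal/mol: a single molecule keeps its translation and nearly all its rotation on the way to the saddle point.

43 reactions counted for the class: a median correction of +0.7 kcal/mol, four in five between +0.2 kcal/mol and +1.1 kcal/mol; here it lies inside that range.

For a further reaction of the class: its electronic barrier plus 0.7 kcal/mol, margin 0.5 kcal/mol: enough in at least four of five counted reactions.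

For this reaction the sum is 3.0 kcal/mol, the computed barrier 2.6 kcal/mol: a gap of 0.4 kcal/mol, inside the margin.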